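`C[C:4](=[CH2:9])[CH2:3][S:5][C:1]#[N:7]>>C[C:4]([CH2:9][N:7]=[C:1]=[S:5])=[CH2:3]`

`C[Si](C)(C)O[C:4](=[CH2:9])[CH2:3][S:5][C:1]#[N:7]>>C[Si](C)(C)O[C:4]([CH2:9][N:7]=[C:1]=[S:5])=[CH2:3]`

One class holds both reactions shown: taken from left to right as drawn, either one is a [3,3]-sigmatropic rearrangement of an allylic cyanate or thiocyanate to an isocyanate or isothiocyanate.

Both the methyl member and the trimethylsiloxy member are built on the same chain of six labelled atoms. On the left-hand side, C4 holds a double bond to the methylene carbon C9 and a single bond to the methylene carbon C3; C3 is bonded to S5, S5 to C1, and C1 carries a triple bond to N7, which makes each left-hand side an allylic thiocyanate. The right-hand side of each reaction is an allylic isothiocyanate built from the same atoms, with N7 on C9 and S5 at the end of the chain. N7-C9 forms, and S5-C3 breaks. C3-C4 rises to a double bond, and C4-C9 drops to a single bond. C1-S5 rises to a double bond, and N7-C1, triple on the left-hand side, is double on the right-hand side. The one group that is changed stands on C4: a methyl group in the methyl member, and a trimethylsiloxy group, attached through its oxygen, in the trimethylsiloxy member. On both sides of each reaction it sits on C4, an atom whose two carbon-carbon bonds change, next to C3 and C9, the carbons of the bonds that break and form.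

Right-hand side less left-hand side, taken between the reactant and the product, each at its lowest located minimum: that is either member's reaction energy; the structures of reactants and products were optimised once, in the gas phase, and both media use them; two reaction energies within 1.0 kcal/mol of each other are too close to call; otherwise the more negative one is named as the lower; the level B3LYP-D3(BJ)/def2-SVP and electronic energy are common to the four reaction energies.

For the reaction energy in the gas phase the calculation returns -11.6 kcal/mol for the methyl member and -12.7 kcal/mol for the trimethylsiloxy member: a difference of 1.1 kcal/mol, and the trimethylsiloxy member lies lower.

The methyl member has a reaction energy of -8.9 kcal/mol in a conductor-like polarizable continuum model of acetonitrile, the trimethylsiloxy member one of -10.4 kcal/mol; the two differ by 1.5 kcal/mol, with the trimethylsiloxy member the lower.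

The difference, the trimethylsiloxy member's reaction energy less the methyl member's, is what a formal exchange would cost or give: the trimethylsiloxy member's reaction forwards together with the methyl member's backwards.

As the medium changes, the methyl member's reaction energy shifts by +2.7 kcal/mol, the trimethylsiloxy member's by +2.3 kcal/mol; the difference was -1.1 kcal/mol and becomes -1.5 kcal/mol: a change of 0.4 kcal/mol.

From 147 reactions of this class 205 pairs were formed and counted: a reaction energy shifts by 2.8 kcal/mol in the median, a difference by 0.5 kcal/mol (sizes only); eight in ten differences change by 1.0 kcal/mol at most; 151 pairs can be ranked in the gas phase, and in the conductor-like model of acetonitrile the ranking is unchanged in 136, reversed in none and lost, as too close, in 15; that count includes this pair.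

Looking ahead to the next pair of this class, no correction is applied: the difference in the gas phase is taken over in the conductor-like model of acetonitrile, and eight times out of ten that misses by 1.0 kcal/mol or less; the ranking is kept in 136 of 151 ranked pairs; single reaction energies are shifted at least twice as much, 2.8 kcal/mol against 0.5 kcal/mol in the median; agreement between the two settings is counted; the accuracy of the continuum model is a separate matter.

This pair: a change of 0.4 kcal/mol in the difference, within the 1.0 kcal/mol that covers eight pairs in ten; in the gas phase as in the conductor-like model of acetonitrile, the lower reaction energy belongs to the trimethylsiloxy member.

How often such an estimate holds was counted on some computed cases of the class; for further cases it may hold less often.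

With the geometries unchanged, a better level, ωB97M-V/def2-TZVP, gives gas-phase reaction energies of -3.8 kcal/mol for the methyl member and -5.0 kcal/mol for the trimethylsiloxy member.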